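`c1ccc([N+:8](=[CH2:3])[O-:1])cc1.O=C1OC[CH:7]=[CH:9]1>>O=C1OC[C@H:7]2[CH2:3][N:8](c3ccccc3)[O:1][C@@H:9]12`

`CC[N+:8](=[CH2:3])[O-:1].O=C1OC[CH:7]=[CH:9]1>>CC[N:8]1[CH2:3][C@H:7]2COC(=O)[C@H:9]2[O:1]1`

Read from left to right, both reactions drawn here are of one class: each is a 1,3-dipolar cycloaddition of a nitrone to an alkene.

The single change between the two structures is the group on N8: a phenyl ring in the phenyl member, an ethyl group in the ethyl member. Each dipole has an unsubstituted methylene carbon, C3, joined by a double bond to the positively charged N8, which also carries the negatively charged O1. The alkene partner is the same in both members: a five-membered unsaturated lactone whose two alkene carbons are C7 and C9, with C9 bonded to the carbonyl carbon and C7 to the ring methylene next to the ring oxygen. Two new bonds form, C3-C7 and O1-C9, joining the two ends of the dipole to the two alkene carbons. C3-N8 drops to a single bond and C7-C9 drops to a single bond; no bond breaks in the drawing. The varied group stands on N8, the middle atom of the dipole. N8 takes part in neither new bond and is bonded directly to C3 and O1, the two dipole atoms that do. Each product is a neutral bicycle: a five-membered isoxazolidine ring of O1, N8, C3, C7 and C9, fused along C7-C9 to the lactone ring, with the phenyl ring or the ethyl group on N8.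

A gap is called only where it is larger than 1.0 kcal/mol; the zero of both barriers is the separated molecules; every barrier below is computed at B3LYP-D3(BJ)/def2-SVP in the gas phase; no structure is optimised anew for the other kind of energy: geometries and harmonic frequencies are those of B3LYP-D3(BJ)/def2-SVP; 298.15 K and 1 atm, ideal gas, are the conditions of the free energies; at the saddle point the two molecules move as one: of two molecules' translation and rotation only one molecule's is left, and the free energy counts that loss where the electronic energy does not. In electronic energy, the phenyl member has a barrier of 3.3 kcal/mol and the ethyl member one of 7.9 kcal/mol; the gap is 4.6 kcal/mol, and the lower barrier is the phenyl member's. In free energy the calculation gives 17.6 kcal/mol for the phenyl member and 22.0 kcal/mol for the ethyl member; the gap is 4.4 kcal/mol, and the lower barrier is the phenyl member's. With the change of the kind of energy the phenyl member's barrier moves by +14.3 kcal/mol and the ethyl member's by +14.1 kcal/mol; the gap, the ethyl member's barrier less the phenyl member's, goes from +4.6 kcal/mol to +4.4 kcal/mol: a move of 0.2 kcal/mol. With 161 pairs of 208 reactions of this class counted, a gap moves by 0.5 kcal/mol in the median where a barrier moves by 14.5 kcal/mol (sizes alone), and by 0.8 kcal/mol or less in eight pairs of ten; the order that is called in electronic energy, in 97 pairs, stands in free energy in 80, is turned round in none and is too close to call in 17; this pair is one of those counted. Where a further pair of the class comes in, the estimate of the gap in free energy is the gap in electronic energy, to within 0.8 kcal/mol in eight cases of ten; a single barrier is another matter: its median move, 14.5 kcal/mol, is at least twice the gap's, 0.5 kcal/mol; these numbers are on the change of the kind of energy alone, not on how true the harmonic treatment is. This pair's gap moves by 0.2 kcal/mol, within the 0.8 kcal/mol that eight of ten keep; the pair's order holds: the phenyl member has the lower barrier in electronic energy and in free energy.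

How often such an estimate holds was counted on some computed cases of the class; for further cases it may hold less often.

The members are compared by their exo transition states, and the endo ones are left out.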